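Start with what sits where in `C[C:5](C)=[S+:1][O-:8].COC(=O)[C:4](OC(C)=O)=[CH2:6]>>COC(=O)[C@:4]1(OC(C)=O)[C:5](C)(C)[S:1][O:8][CH2:6]1`. C5 carries two methyl groups and a double bond to S1. S1 bears the plus charge and holds O8, which bears the minus charge. On the other partner, C4 carries an ester group and an acetoxy group, and its double bond runs to C6, a bare methylene end. The new bonds C5-C4 and O8-C6 close a ring of five atoms: C4, C5, S1, O8 and C6. C5-S1 drops to a single bond, and C4-C6 drops to a single bond. As drawn, from left to right, this step is a 1,3-dipolar cycloaddition of a sulfine (a thiocarbonyl oxide) to an alkene.

The forecaster reasoned that C5 was electron rich and, mistakenly, that the ester and acetoxy groups activated C4 toward attack; the ester in fact activates the far carbon, C6. The forecaster argued that the new C5-C4 bond would join two quaternary centres. It expected repulsion there to push the barrier up. It expected the new carbon-carbon and carbon-oxygen single bonds to bring a strong gain. It also expected the weak sulfur-oxygen single bond in the ring and the two adjacent quaternary centres to eat into that gain. The forecaster concluded that the step would run downhill.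

Barriers are counted from the separated molecules; unless something else is named they are given in electronic energy, in the gas phase, at ωB97M-V/def2-TZVP//B3LYP-D3(BJ)/def2-SVP. For this step the calculation gives a 19.7 kcal/mol barrier in electronic energy above the separated molecules at ωB97M-V/def2-TZVP//B3LYP-D3(BJ)/def2-SVP in the gas phase. As to the climb, the blind forecast of 19.0 kcal/mol for the barrier in electronic energy above the separated molecules at ωB97M-V/def2-TZVP//B3LYP-D3(BJ)/def2-SVP in the gas phase lies 0.7 kcal/mol under the calculated value and counts as a hit.

That figure is only the bare electronic energy. Zero-point energy is the vibrational energy a molecule keeps even in its lowest state. With that term the climb comes out as a 20.9 kcal/mol barrier in electronic energy with zero-point energy above the separated molecules at ωB97M-V/def2-TZVP//B3LYP-D3(BJ)/def2-SVP in the gas phase. Enthalpy brings a 20.4 kcal/mol barrier in enthalpy above the separated molecules at ωB97M-V/def2-TZVP//B3LYP-D3(BJ)/def2-SVP in the gas phase. Free energy is the number a bench chemist reaches for, and here it brings a 34.6 kcal/mol barrier in free energy (harmonic, 1 atm) above the separated molecules at ωB97M-V/def2-TZVP//B3LYP-D3(BJ)/def2-SVP in the gas phase. A change of standard state gives a 32.7 kcal/mol barrier in free energy (harmonic, 1 M) above the separated molecules at ωB97M-V/def2-TZVP//B3LYP-D3(BJ)/def2-SVP in the gas phase. The other treatment of low modes gives a 35.3 kcal/mol barrier in free energy (low modes after Grimme, 1 atm) above the separated molecules at ωB97M-V/def2-TZVP//B3LYP-D3(BJ)/def2-SVP in the gas phase. Its own change of standard state gives a 33.4 kcal/mol barrier in free energy (low modes after Grimme, 1 M) above the separated molecules at ωB97M-V/def2-TZVP//B3LYP-D3(BJ)/def2-SVP in the gas phase.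

The method is the next thing to vary. Keeping the structures of the saddle point and of the minima on both sides as B3LYP-D3(BJ)/def2-SVP gave them, the barrier in electronic energy above the separated molecules in the gas phase is 7.4 kcal/mol at B3LYP-D3(BJ)/def2-SVP, 8.1 kcal/mol at B3LYP-D3(BJ)/6-31G(d), 12.8 kcal/mol at M06-2X/6-311+G(d,p), 10.1 kcal/mol at M06-2X/6-31G(d) and 19.7 kcal/mol at ωB97M-V/def2-TZVP. Against the level that supplied the geometries, going from B3LYP-D3(BJ)/def2-SVP to B3LYP-D3(BJ)/6-31G(d)//B3LYP-D3(BJ)/def2-SVP, in electronic energy in the gas phase, moves the barrier, counted from the separated molecules, by 0.7 kcal/mol, which counts as about the same. In the second comparison, going from B3LYP-D3(BJ)/def2-SVP to M06-2X/6-31G(d)//B3LYP-D3(BJ)/def2-SVP, in electronic energy in the gas phase, raises the barrier, counted from the separated molecules, by 2.7 kcal/mol. In the third, going from B3LYP-D3(BJ)/def2-SVP to M06-2X/6-311+G(d,p)//B3LYP-D3(BJ)/def2-SVP, in electronic energy in the gas phase, raises the barrier, counted from the separated molecules, by 5.3 kcal/mol.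

Solvent comes last, and the first medium takes two models: going from the gas phase to a conductor-like polarizable continuum model of acetonitrile at B3LYP-D3(BJ)/def2-SVP, in electronic energy, raises the barrier, counted from the separated molecules, by 2.8 kcal/mol, and going from the gas phase to the SMD (solvation model based on density) continuum model of acetonitrile at B3LYP-D3(BJ)/def2-SVP, in electronic energy, raises the barrier, counted from the separated molecules, by 2.4 kcal/mol. The second medium also takes two: going from the gas phase to a conductor-like polarizable continuum model of toluene at B3LYP-D3(BJ)/def2-SVP, in electronic energy, raises the barrier, counted from the separated molecules, by 1.5 kcal/mol, and going from the gas phase to the SMD (solvation model based on density) continuum model of toluene at B3LYP-D3(BJ)/def2-SVP, in electronic energy, raises the barrier, counted from the separated molecules, by 1.8 kcal/mol.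

That leaves the far side of the barrier. The step has a reaction energy in electronic energy between the separate, relaxed molecules of the two sides at ωB97M-V/def2-TZVP//B3LYP-D3(BJ)/def2-SVP in the gas phase that comes to -30.1 kcal/mol. The blind forecast of -21.0 kcal/mol for the reaction energy in electronic energy between the separate, relaxed molecules of the two sides at ωB97M-V/def2-TZVP//B3LYP-D3(BJ)/def2-SVP in the gas phase lies 9.1 kcal/mol over the calculated value. The path has a reaction energy in electronic energy between the minima at the two ends of the path at ωB97M-V/def2-TZVP//B3LYP-D3(BJ)/def2-SVP in the gas phase that comes to -23.2 kcal/mol. The geometry's own method has a reaction energy in electronic energy between the minima at the two ends of the path at B3LYP-D3(BJ)/def2-SVP in the gas phase that comes to -25.8 kcal/mol.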